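Here is the step I want you to look at: `Cc1oc([C:5](C)=[O:7])cc1C(=O)Nc1nc2c(s1)CCC2.[FeH2:8]<-1<-2(<-[C-]#[O+])<-[P](C)(C)CC[NH:3]1CC[P:1]2(C)C>>Cc1oc([C@@H:5](C)[O-:7])cc1C(=O)Nc1nc2c(s1)CCC2.[FeH+:8]<-1<-2(<-[P:1](C)(C)CC[NH:3]1CC[P]2(C)C)<-[C-]#[O+]`. By the drawing, C5-H8a forms, and Fe8-H8a breaks. What happens here is a hydride transfer from iron to a carbonyl carbon, which gives an ion pair. Look first at the metal. At the start Fe8 bears carbon monoxide and an amine pincer with two dimethylphosphino arms. Fe8 also holds the hydrides H8b and H8a, and the amine nitrogen N3 carries H3. Energies and geometries rest on OrbMol v2, a neural network potential. The partner is a ketone: C5 carries a methyl group and O7, and it sits on a furan ring. That ring also bears a methyl group and an amide, whose nitrogen joins a thiazole ring fused to a carbocycle. The two drawn molecules form one complex at the start. After the step, O7 is an alkoxide, C5 holds the former H8a, and Fe8 is a cation that keeps H8b.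

The forecaster had the drawing, the kind of step, the method and a note on the starting form, but no number. It read the hydrides on iron as each weakening the other's hold, which left Fe8-H8a unusually hydridic. It reasoned that the phosphine arms and the amine added to that push, and that the lone carbon monoxide took back only part of the density. It saw H3 as placed to hold O7, keeping the ketone in position and steadying the growing negative charge, and it judged that this shared work made for a low barrier. It judged that the furan attached to the ketone cost a little, but that the amide kept C5 reasonably electrophilic, that the methyl group hindered only modestly, and that the outer-sphere approach needed no open site. Charge separation in the gas phase struck it as the main penalty, though it thought the attraction within the contact pair recovered much of that cost. It reasoned that trading a carbon-oxygen pi bond for an alkoxide with no metal-oxygen bond still made the step uphill. It placed the saddle point somewhat early, with Fe8-H8a only partly loosened and C5-H8a still long.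

Now for the calculation. OrbMol v2 aims to copy ωB97M-V/def2-TZVPD, and a small network taught at this level on similar steps corrected the electronic energies. All three points were computed with paired spins, as a singlet. The scale is gas-phase electronic energy, from the starting minimum. The path climbs to a saddle point 6.7 kcal/mol above the start. Just one starting arrangement and conformer of the partners was followed. The forecast of 9.0 kcal/mol for the barrier proved 2.3 kcal/mol too high. Counted from the start, the final form is 1.3 kcal/mol higher, leaving an activation barrier of 5.4 kcal/mol for the way back. On end minus start the forecaster said 3.0 kcal/mol, which is 1.7 kcal/mol too high. The electronic energies hold no zero-point energy, and a hydrogen moves in this step.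

Next comes the geometry. No bond lengths are given for the start and the end, as too few were checked. C5-H8a is 1.63 Å at the saddle, and for C5-H8a at the saddle point the guess, 1.63 Å, equals what was computed. At the saddle point Fe8-H8a is 1.67 Å, and for Fe8-H8a at the saddle point the forecast stood at 1.70 Å, 0.03 Å too long. O7···H3 comes to 1.73 Å at the saddle point, and N3-H3 is 1.03 Å at the saddle point. O7-C5 is 1.25 Å at the transition state. Fe8-H8b stands at 1.54 Å in the transition structure. Fe8-N3 stands at 2.06 Å at the saddle, and Fe8-P1 comes to 2.18 Å in the transition structure. H3 stays on N3, and at the end it holds O7 in an ion pair, and its own move was not followed. Though it is not drawn, at the end H8a is still held by Fe8 as well. The other steps of the cycle were left out.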